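The forecaster thought of electrons at once when it saw the two structures. We put those structures on the board, as they were drawn: `O=C[C:1]([CH:4]=[CH2:7])=[CH2:3].FC(F)[CH:2]=[O:8]>>O=C[C:1]1=[CH:4][CH2:7][C@H:2](C(F)F)[O:8][CH2:3]1`.

As drawn, from left to right, this step is a hetero-Diels-Alder reaction of a diene with a heterodienophile.

Partner A is `[CH2:7]=[CH:4][C:1](=[CH2:3])C=O`, which bears C1, C3, C4 and C7, and partner B is `[O:8]=[CH:2]C(F)F`, which bears C2 and O8.

Let us read the drawing slowly. C3 and C7 are the two ends of the diene, and C2 and O8 are the carbonyl of partner B. Two bonds form, C7-C2 and C3-O8, and a six-membered ring closes with the formyl group left on C1 and the difluoromethyl group on C2. C1-C3, C7-C4 and C2-O8 each drop to a single bond, and C4-C1 rises to a double bond.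

Now we follow the forecaster's thread. The forecaster reasoned that the formyl group would leave partner A electron-poor. It reasoned that the carbonyl of partner B would be electron-poor too, and more so for its difluoromethyl group. The forecaster judged that this pairing would offer a weak electronic drive. From that weak drive it inferred a figure for the barrier.

The two new bonds came next on its list. The forecaster expected the largest orbital coefficient of partner A at C3, next to the carbon with the formyl group. It reasoned that small, hard oxygen would close on that end readily. The forecaster assumed that carbon-carbon bonds would form at greater distances, so C7-C2 should stay further out. The forecaster concluded from the barrier that the transition state should look central.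

Now we turn to the calculation, and energy comes first. The level is ωB97M-V/def2-TZVP//B3LYP-D3(BJ)/def2-SVP in the gas phase, the energies are given in electronic energy and a barrier is counted from the separated molecules, unless something else is named. For the climb from the two partners, the calculation gives a 16.8 kcal/mol barrier at ωB97M-V/def2-TZVP//B3LYP-D3(BJ)/def2-SVP in the gas phase, in electronic energy, above the separated molecules. The blind forecast of 24.0 kcal/mol for the barrier in electronic energy above the separated molecules at ωB97M-V/def2-TZVP//B3LYP-D3(BJ)/def2-SVP in the gas phase turned out 7.2 kcal/mol too high. The whole step carries a -37.6 kcal/mol reaction energy at ωB97M-V/def2-TZVP//B3LYP-D3(BJ)/def2-SVP in the gas phase, in electronic energy, between the separate, relaxed molecules of the two sides.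

What do the orbitals of the two partners look like? Partner A has the HOMO of partner A at -7.0 eV at B3LYP-D3(BJ)/def2-SVP and the LUMO of partner A at -2.2 eV at B3LYP-D3(BJ)/def2-SVP. Partner B has the HOMO of partner B at -7.9 eV at B3LYP-D3(BJ)/def2-SVP and the LUMO of partner B at -1.9 eV at B3LYP-D3(BJ)/def2-SVP. The gap from the HOMO of partner A to the LUMO of partner B at B3LYP-D3(BJ)/def2-SVP, 5.1 eV, is smaller than the gap from the HOMO of partner B to the LUMO of partner A at B3LYP-D3(BJ)/def2-SVP, 5.7 eV.

Let us take the two new bonds at the saddle point one at a time. The optimised structure has C7-C2 at 2.08 Å at the transition state. The forecast of 2.52 Å for C7-C2 turned out 0.44 Å too long. At the oxygen end of the ring we find C3-O8 at 2.02 Å. The forecast of 2.02 Å for C3-O8 turned out exactly right, which counts as a hit. The finished ring has C7-C2 at 1.54 Å at the product end of the path and C3-O8 at 1.42 Å.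

Lengths are one ruler, and we want a second one on the board: by bond order is meant the Wiberg bond order in the IAO basis, by charge the IAO charge, at B3LYP-D3(BJ)/def2-SVP. The two new links at the saddle point carry a C7-C2 bond order of 0.42 at the transition state and a C3-O8 bond order of 0.35. In the old framework we read a C2-O8 bond order of 1.47, a C1-C3 bond order of 1.43 and a C7-C4 bond order of 1.46. The inner link of the diene shows a C4-C1 bond order of 1.32.

Charges go on the board in pairs. On the carbonyl oxygen we compare O8 with a charge of -0.35 e at the reactant end of the path with O8 with a charge of -0.42 e at the transition state. On the diene end that meets it we compare C3 with a charge of -0.23 e at the reactant end of the path with C3 with a charge of -0.11 e at the transition state.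

How far have the bonds come at the saddle point? C7-C2 has covered 43% of the way to its product bond order, and C3-O8 has covered 37% of the way to its product bond order. The two forming bonds have made 40% of their change in bond order on average. The structure has a synchronicity of 0.92 at the transition state. Along the path the bonds change in one stage. The blind forecast that the transition state would be central holds: this is a central transition state.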